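Look at the groups around selenium in the drawing: `CC(=O)c1ccc([Se@:6]([CH2:1][CH3:8])=[O:9])cc1>>[CH2:8]=[CH2:1].CC(=O)c1ccc([Se:6][OH:9])cc1`. On the left, Se6 carries three groups: O9, doubly bonded; an aryl ring with an acetyl group para to Se6; and an ethyl group joined through C1. Next to C1 stands C8, the methyl end of that ethyl group, and C8 bears H8. Trace the atoms from O9 to H8: O9 is bonded to Se6, Se6 to C1, C1 to C8, and C8 to H8. So the atom that takes up H8 and the atom that gives it up are linked through Se6 and C1 in the reactant.

Now compare the two sides. On the right, O9 carries the former H8, so the bond that forms is H8-O9. Two bonds break, H8-C8 and C1-Se6. C8-C1 rises to a double bond, and these two carbons leave as ethene. Se6 keeps its aryl ring and O9, and Se6-O9 drops to a single bond. As drawn, from left to right, this step is a selenoxide syn elimination.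

You have three bonds to watch, then: H8-O9, H8-C8 and C1-Se6. Three things stay open: where the transition state lies, how high it stands, and how the two bonds at H8 move relative to each other.

Two conventions before you walk the path. The bond orders are of Wiberg's kind, in the IAO basis. What follows is electronic energy at B3LYP-D3(BJ)/def2-SVP in the gas phase wherever nothing else is named, with each barrier counted from the minimum at the reactant end of the path.

Keep your eye on H8 and on Se6 as you go: at 26% of the stretch of the path in which the bonds change the electronic energy at B3LYP-D3(BJ)/def2-SVP in the gas phase is 11.5 kcal/mol above the minimum at the reactant end of the path, with H8-O9 at 1.75 Å (bond order 0.11), H8-C8 at 1.13 Å (0.82), C1-Se6 at 2.35 Å (0.68).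

Where does the transition state lie? The transition state lies at 50% of the stretch of the path in which the bonds change. And how far have the bond changes come at that point? Judged by how far the bond changes have come at the transition state, 47% on average (under 40% early, over 60% late), the transition state is central; the per cent of the stretch says where it lies on the way, which is another measure.

How high is that climb? The calculation gives an 18.6 kcal/mol barrier in electronic energy above the minimum at the reactant end of the path at B3LYP-D3(BJ)/def2-SVP in the gas phase. Beside it stands a 26.4 kcal/mol barrier in electronic energy above the minimum at the reactant end of the path at ωB97M-V/def2-TZVP//B3LYP-D3(BJ)/def2-SVP in the gas phase.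

Now turn to H8 itself. Do H8-C8 and H8-O9 change together, or one after the other? Along the path H8-C8 and H8-O9 change together. Along the path the bonds change in one stage.

Look again at H8 and Se6: at 74% of the stretch of the path in which the bonds change the electronic energy at B3LYP-D3(BJ)/def2-SVP in the gas phase is 7.0 kcal/mol above the minimum at the reactant end of the path, with H8-O9 at 1.00 Å (bond order 0.76), H8-C8 at 1.78 Å (0.10), C1-Se6 at 2.66 Å (0.15). The point at 74% of that stretch is not the path's end: its energy stands 9.6 kcal/mol above the minimum at the product end of the path. The step has a reaction energy in electronic energy between the minima at the two ends of the path at B3LYP-D3(BJ)/def2-SVP in the gas phase that comes to -2.6 kcal/mol.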